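How high is the barrier for this step? I turn to the drawing.

`CO[C@H]1[C@H](OCc2ccccc2)CCC[C:6]1=[O:2].[FeH2:1]<-1<-2(<-[P:3](CC[NH:4]2CC[P:9]1(C)C)(C)C)<-[C-]#[O+]>>CO[C@H]1[C@H](OCc2ccccc2)CCC[C@@H:6]1[O-:2].[FeH+:1]<-1<-2(<-[C-]#[O+])<-[NH:4](CC[P:3]1(C)C)CC[P:9]2(C)C`

As drawn, the step is a hydride transfer from iron to a carbonyl carbon, which gives an ion pair. I start with the metal. In the starting complex Fe1 holds carbon monoxide and an amine pincer with two dimethylphosphino arms. Fe1 also carries H1a and H1b. P3 and P9 each link to N4 through an ethylene chain, and N4 bears H4. In the drawing an arrow marks a bond for which the ligand gives both electrons. Now the organic partner. C6 is the ketone carbon of a six-membered ring, and O2 sits on it. One ring neighbour of C6 bears a methoxy group, and the carbon after that bears a benzyloxy group. As the drawing has it, C6-H1a forms while Fe1-H1a breaks. The two drawn molecules make up one complex at the start. A neural network potential named OrbMol v2 yielded structures and energies. The complex was taken as a singlet throughout.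

The forecaster had the drawing, the kind of step, the method and a note on the starting form, but no number. The forecaster took the metal for a saturated, neutral dihydride, with H1a and H1b most likely opposite each other, each hydride pushing hard on the other and leaving H1a ready to go. The electron-rich phosphino arms and the hard amine donor added to that readiness, it reasoned, while the carbon monoxide withdrew only modestly. The forecaster judged C6 activated by the neighbouring carbon with its electronegative methoxy oxygen, though it expected the substituted ring to add some hindrance on the approach. It reasoned that the decisive feature was H4 on N4, which was to hold O2, organising the start and steadying the charge on oxygen, and it noted that no ligand had to leave first. Against this, the forecaster judged that the gas phase gave no support to separating charge and that the step had to make an alkoxide and a cationic iron centre, affordable only through the tight contact at H4. The forecaster therefore called the step about thermoneutral or mildly uphill, with the saddle point near the middle or slightly late, and settled on a modest barrier. It kept C6-H1a well above a finished bond, as forming bonds in hydride transfers from iron tend to be long at the saddle point.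

How far has H1a travelled at the transition state? At the saddle point C6-H1a stands at 1.66 Å, and Fe1-H1a is 1.62 Å at the saddle point. The forecast of 1.60 Å for C6-H1a in the transition state was 0.06 Å too short. The forecast of 1.67 Å for Fe1-H1a in the transition state proved 0.05 Å too long. What about the contact at O2? At the saddle point O2···H4 comes to 2.10 Å, and N4-H4 is 1.02 Å in the transition structure. O2-C6 measures 1.24 Å in the transition state. I check the metal too. Fe1-N4 stands at 2.07 Å in the transition structure, and Fe1-P3 reads 2.20 Å at the saddle point. Fe1-P9 is 2.16 Å at the saddle, and Fe1-H1b is 1.56 Å in the transition state. What is left once H1a has crossed? The step ends at an ion pair, in which O2 is held by H4 on N4. At the end H1a still bridges to Fe1, though no bond is drawn. Bond lengths at the start and the end are left out, as too few were checked.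

Now the energies. OrbMol v2 aims to copy ωB97M-V/def2-TZVPD, and a small network taught at that level on similar steps corrected its electronic energies. Electronic energies include no zero-point energy, and a hydrogen moves in this step. Gas-phase electronic energy is meant, counted from the starting form. The answer to my question is a 5.5 kcal/mol barrier. Just one starting arrangement and conformer of the partners was followed. The guess of 11.0 kcal/mol for the barrier lay 5.5 kcal/mol too high. End minus start is -0.6 kcal/mol, too little to call one the lower.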